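`CC[C@@:5]1(C(C)(C)C)[CH2:2][C:3](=O)[O:9]1`

Which of C2-C5, O9-C3, C2-C3 and C5-O9 have to break, and which have to become double bonds, in `CC[C@@:5]1(C(C)(C)C)[CH2:2][C:3](=O)[O:9]1>>CC[C:5](C(C)(C)C)=[O:9].O=[C:3]=[CH2:2]`?

The step drawn here, read from left to right, is a [2+2] cycloreversion of a beta-lactone to a ketene and a carbonyl compound.

What is the reactant? It is a beta-lactone, a four-membered ring closed by the atoms C5, C2, C3 and O9. O9 is the ring oxygen, joined to C5 on one side and to C3 on the other. C3 is the carbonyl carbon of the lactone and carries an exocyclic oxygen; that carbon-oxygen double bond stands as drawn on both sides of the reaction.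

What sits at the reacting atoms? C2 is a methylene carbon between C3 and C5, with two hydrogens and no other group. C3 bears no hydrogen. C5 has four different neighbours: O9, C2, an ethyl group and a tert-butyl group. It is the one stereocentre of the molecule as drawn.

Which bonds are lost? C2-C5 breaks, and O9-C3 breaks. These two ring bonds share no atom. The two ring bonds that remain are C2-C3 and C5-O9, and each of them rises to a double bond.

What is new in the products? The ring is gone, and two molecules stand in its place. The ketone has a new carbonyl group: C5 now bears O9 by a double bond, with the ethyl and tert-butyl groups as its other substituents, and it is a stereocentre no longer. The ketene has a new carbon-carbon double bond: C2, a methylene end, is joined to C3, which retains its oxygen.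

On geometries from B3LYP-D3(BJ)/def2-SVP throughout: electronic energies in the gas phase, with barriers from the reactant at its lowest located minimum.

This step's barrier reads 55.1 kcal/mol at M06-2X/def2-TZVP and 56.1 kcal/mol at ωB97M-V/def2-TZVP, a move by +1.0 kcal/mol.

The 164 steps of its class computed alike show +0.7 kcal/mol in the median for that change, eight of ten between +0.1 kcal/mol and +1.6 kcal/mol: this step lies inside that span.

The barrier at M06-2X/def2-TZVP with the class's median added came within 0.9 kcal/mol of the barrier at ωB97M-V/def2-TZVP in eight of ten or more of these steps: allow for as much on a next step of the class.

For this step the sum is 55.8 kcal/mol and the barrier at ωB97M-V/def2-TZVP 56.1 kcal/mol: 0.3 kcal/mol apart, within the allowance; with nothing added the two barriers lie 1.0 kcal/mol apart; this step is itself among the 164 steps counted.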